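`[c:9]1([n:8]o[n+:2]([c:10]1-[c:11]1[c:3](cccc1Cl)Cl)[O-])-[c:5]1[c:6]([Cl:1])ccc[c:4]1[Cl:7]`

A: How high is the barrier to turning the dichlorophenyl ring on C9?

B: Begin with the drawing: `[c:9]1([n:8]o[n+:2]([c:10]1-[c:11]1[c:3](cccc1Cl)Cl)[O-])-[c:5]1[c:6]([Cl:1])ccc[c:4]1[Cl:7]`

A: Dichlorophenyl rings sit on C9 and C10 of a five-membered ring built from N2, an oxygen, N8, C9 and C10, and N2 carries a further oxygen.

B: The moving part is the bond C5-C9. The motion is a rotation about the bond that joins two aromatic rings, through the flat form.

A: Next to the axis, C10 bears an aryl ring, N8 is bare, C6 bears a chlorine and C4 bears a chlorine.

B: A neural network potential named OrbMol v2 provided the geometries and energies.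

A: The forecaster saw that the chlorines on C4 and C6 kept the moving ring from conjugating with the electron-poor five-membered ring at any affordable cost. The ring was therefore pictured as almost perpendicular at the start, pulled a little short of a right angle by gearing and by weak attraction between chlorine and the neighbouring ring face. In the flat form, the chlorine on C6 was judged to meet N8 only moderately, although the lone pair on that bare atom added some repulsion. The chlorine on C4 was taken as the severe contact, since it pointed at C10 and C11 while the chlorines of the neighbouring ring flanked its approach. Relief was sought in splayed exocyclic angles, a stretched C5-C9 bond, a neighbouring ring that bent away, and a moving ring that bowed out of plane. Even with that relief and a little regained conjugation, the forecaster judged that passing both chlorines through the plane beside the neighbouring ring demanded a high barrier.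

B: The geometry comes first. At the saddle point the twist about C5-C9 comes to 0°; it is about 65° in the first minimum and about 65° in the second minimum. At the saddle point C6 faces N8 and C4 faces C10. On the edge where C6 faces N8, the closest contact at the transition state is Cl1···N8 at 2.72 Å. Where C4 passes C10, Cl7···C11 closes to 2.86 Å in the transition state. The angle C5-C9-N8 reads 116° at the transition state, against 121° in the first minimum and 121° in the second minimum. C5-C9 passes from 1.48 Å through 1.50 Å at the transition state to 1.48 Å. C10-C11 turns as well on the way.

A: And the energy?

B: The measure is gas-phase electronic energy, from the starting minimum, save where noted. The computation gives a 17.4 kcal/mol barrier in electronic energy. The barrier is that of a single initial conformer. It also gives 17.5 kcal/mol as the free energy of activation at 298 K (low modes treated after Grimme). The potential imitates ωB97M-V with def2-TZVPD. The end minus the start is 0.0 kcal/mol in electronic energy, too little to call one the lower. In free energy at 298 K, end minus start is 0.0 kcal/mol. A turn in the opposite sense is equivalent in the drawing, as one ring is symmetric about the axis, and was not computed.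

A: How did the forecast fare?

B: The guess for the barrier in electronic energy, 27.0 kcal/mol, was 9.6 kcal/mol too high. The forecast of 73° for the twist at the start was about 8° too wide.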